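Exam question: in the step below, which of the new carbon-nitrogen bonds is the shorter at the saddle point, and what is the barrier?

The reaction as drawn is `CCC(CC)n1c(=O)oc2ncc([C:3]#[CH:6])nc21.C1CCC([N:5]=[N+:1]=[N-:8])CC1>>CCC(CC)n1c(=O)oc2ncc(-[c:3]3[cH:6][n:5](C4CCCCC4)[n:1][n:8]3)nc21`. Read left to right, the step is a cycloaddition of an azide to a terminal alkyne that gives the 1,4-triazole.

The answer begins with the structures. In the substrate, C3 and C6 are joined by a triple bond. C3 carries the fused ring system, and C6 carries a hydrogen. That ring system is a six-membered ring with two ring nitrogens, fused to a five-membered ring that holds a ring oxygen and a carbonyl group. The cyclohexyl azide is a chain of three nitrogens. N5 carries the cyclohexyl ring, N1 in the middle bears the formal positive charge, and N8 at the terminus bears the formal negative charge.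

In the drawn product, C6-N5 is a new bond and C3-N8 is a new bond. The hydrogen-bearing carbon is now bonded to the nitrogen with the cyclohexyl ring. The product holds a new five-membered ring. Both geometries and energies stem from a neural network potential named OrbMol v2. The potential approximates ωB97M-V with def2-TZVPD. A small network trained on similar steps at the potential's target DFT level corrected geometries and energies alike.

One alkyne carbon carries a hydrogen and the other a fused ring system. Do both meet the azide at the same distance? In the optimised structure, C6-N5 in the transition structure, 2.07 Å, is shorter than C3-N8, 2.23 Å. For comparison, the calculation finds C6-N5 at 1.34 Å at the path's product end and C3-N8 at 1.36 Å at the product end.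

How far have the bonds changed at the saddle point? GFN2-xTB supplied both the charges and the Wiberg bond orders. The new bonds show a bond order of 0.29 for C6-N5 at the transition state and a bond order of 0.22 for C3-N8. Inside the partners, the computed structure has a bond order of 2.53 for C6-C3, a bond order of 1.46 for N5-N1 and a bond order of 2.12 for N1-N8.

Which partner gives electrons to the other? The cyclohexyl azide has given up electron density at the saddle point, and the substrate has taken up electron density at the saddle point.

How large is the barrier, then? For the energies that come next, barriers are counted from the isolated molecules, as gas-phase electronic energy. The calculation yields a barrier that comes to 17.4 kcal/mol. The barrier rests on one starting conformer.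

Where does the step finish? The balance of the two sides is a -76.0 kcal/mol reaction energy, between the separated, relaxed molecules of the two sides.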